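How high is the barrier for the loss of dinitrogen from this bridged ring, and how close did a forecast from the structures alone come?

Let us begin with what the forecaster had in front of it. It had the drawn reactant, `C[C@:7]12C[C@H](C3CC3)[C@H:2]([CH:3]=[N:9]1)[N:5]=[N:8]2`, the drawn ring product, `CC1=NC=C[C@@H](C2CC2)C1`, dinitrogen, and the list of bonds that change. It had no number from the calculation.

We can read that drawing the same way. In the reactant, C7 and C2 are joined by three bridges. One bridge is the pair N8 and N5, held by a double bond. A second is the imine pair, with N9 on C7 and C3 on C2. The third runs from C7 through a methylene to the carbon with the cyclopropyl group, and that carbon is bonded to C2. C7 also carries the methyl group.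

In the products, the nitrogen bridge has left the ring. C7-N8 and N5-C2 break, and N8-N5 rises to the triple bond of dinitrogen. C7-N9 rises to a double bond, C2-C3 rises to a double bond, and C3-N9 drops to a single bond. The drawing stops there. It gives neither the height of the pass nor the shape of the molecule at the top, and for those the forecaster had to reason.

The forecaster reasoned that two bonds had to stretch at once against a rigid cage before the new conjugated system could compensate. It argued that the imine and the methyl group on C7 should lower the barrier relative to a bare hydrocarbon cage. The forecaster expected the two bonds to break with unequal progress. C7-N8, at the methyl-bearing carbon, should be the longer of the two at the transition state, and N5-C2 should trail it slightly. Both bonds would be stretched well past normal single bonds, yet they would remain far from severed. The forecaster judged that the strongly exergonic loss of dinitrogen should place the transition state centrally on the path, resembling neither end.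

Let us turn to the calculation. The level is ωB97M-V/def2-TZVP//B3LYP-D3(BJ)/def2-SVP in the gas phase and the energies are given in free energy (low modes after Grimme, 1 M), unless something else is named; a barrier is counted from the minimum at the reactant end of the path. For the step as a whole, the calculation assigns a reaction energy of -42.7 kcal/mol in free energy (low modes after Grimme, 1 M) between the minima at the two ends of the path at ωB97M-V/def2-TZVP//B3LYP-D3(BJ)/def2-SVP in the gas phase.

How high is the climb? The calculation gives an 8.6 kcal/mol barrier in free energy (low modes after Grimme, 1 M) above the minimum at the reactant end of the path at ωB97M-V/def2-TZVP//B3LYP-D3(BJ)/def2-SVP in the gas phase. The blind forecast of 28.0 kcal/mol for the barrier in free energy (low modes after Grimme, 1 M) above the minimum at the reactant end of the path at ωB97M-V/def2-TZVP//B3LYP-D3(BJ)/def2-SVP in the gas phase lies 19.4 kcal/mol over the calculated value.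

Now take the breaking bonds one at a time, beginning at the methyl-bearing carbon. The optimised reactant has a C7-N8 distance of 1.52 Å at the reactant end of the path, and the saddle point has a C7-N8 distance of 1.82 Å at the transition state. The forecast of 2.25 Å for C7-N8 is 0.43 Å longer than the calculated value.

The next bond to look at sits at the other end of the nitrogen bridge. The reactant has an N5-C2 distance of 1.51 Å at the reactant end of the path, and the saddle point has an N5-C2 distance of 1.83 Å at the transition state. The forecast of 2.10 Å for N5-C2 is 0.27 Å longer than the calculated value. Side by side, C7-N8 at the transition state, 1.82 Å, and N5-C2, 1.83 Å, are about the same.

Next comes the position of the saddle point on the path. By bond order is meant the Wiberg bond order in the IAO basis, by charge the IAO charge, at B3LYP-D3(BJ)/def2-SVP. The two breaking bonds appear there as C7-N8 with a bond order of 0.56 at the transition state and N5-C2 with a bond order of 0.58. The ring bonds carry C7-N9 with a bond order of 1.25, C2-C3 with a bond order of 1.25 and C3-N9 with a bond order of 1.58. The departing nitrogen pair shows N8-N5 with a bond order of 2.33.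

The path has a single stage, and along the path N5-C2 and C7-N8 change together. The two bonds share a synchronicity of 1.00 at the transition state. On average the two breaking bonds stand at 39% of their change in bond order at the transition state. The blind forecast that the transition state would be central does not hold: the saddle point is early.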